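`c1coc([C:7](/[CH:6]=[CH:5]/CCC[CH:3]=[CH2:8])=[CH2:9])n1`

A: On C7 sits an oxazole ring, joined through the carbon between its oxygen and its nitrogen, and next to C7 stand two carbons: the methylene end C9 and the alkene carbon C6.

B: And what hangs on the other end of that alkene?

A: C5 carries a chain of three methylene groups, and the chain ends at C3, the inner carbon of a terminal alkene whose methylene end is C8. The reaction as drawn is `c1coc([C:7](/[CH:6]=[CH:5]/CCC[CH:3]=[CH2:8])=[CH2:9])n1>>c1coc([C:7]2=[CH:6][C@H:5]3CCC[C@H:3]3[CH2:8][CH2:9]2)n1`.

B: Which carbons make up the diene?

A: C9, C7, C6 and C5, with the double bonds C7-C9 and C5-C6 joined by the single bond C6-C7. The other alkene, C3-C8, belongs to the same molecule, so this is an intramolecular Diels-Alder reaction.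

B: Then which bonds change?

A: C5-C3 forms and C9-C8 forms, and a six-membered ring closes through C3, C5, C6, C7, C8 and C9. C6-C7 rises to a double bond, and C5-C6, C7-C9 and C3-C8 each drop to a single bond.

B: What becomes of the chain of three methylene groups?

A: With C5 and C3 it makes a five-membered ring, and the new bond C5-C3 is shared by both rings of the product `C1=C(c2ncco2)CC[C@@H]2CCC[C@H]12`.

B: And the oxazole ring?

A: It stays on C7, and none of its own bonds changes as drawn.

B: C9 and C8 end as ring methylene groups, and C5 and C3 as the two ring-fusion carbons.

A: No structure was relaxed in a solvent: each number there rests on single points at the gas-phase geometries and is set against the gas phase; energies are electronic, at B3LYP-D3(BJ)/def2-SVP, the barrier counted from the minimum at the reactant end of the path; 0.5 kcal/mol or less counts as about the same. The calculation gives a barrier of 17.0 kcal/mol in the gas phase.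

B: With the conductor-like model, acetonitrile lowers the barrier by 0.1 kcal/mol; toluene leaves it unchanged to the tenth of a kcal/mol: both count as about the same as in the gas phase.

A: With SMD, acetonitrile lowers the barrier by 0.2 kcal/mol; toluene lowers it by 0.1 kcal/mol: both count as about the same as in the gas phase.

B: For each solvent the two continuum models, the conductor-like one and SMD, give barriers within 0.5 kcal/mol of each other.

A: By charge is meant the IAO charge.

B: The labelled atoms are C3, C5, C6, C7, C8 and C9, the carbons of the diene and of the terminal alkene as drawn; at them C5-C3 and C9-C8 form, C6-C7 rises to a double bond, and C5-C6, C7-C9 and C3-C8 each drop to a single bond.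

A: The labelled atoms bear about as much charge, whatever its sign, at the transition state as at the reactant end of the path. In every 100 steps computed alike whose labelled atoms bear about as much charge, signs aside, at the transition state, acetonitrile in the conductor-like model lowers the barrier in 46, raises it in 18 and leaves it about the same in 36: this step belongs to the 36 with about the same barrier; in SMD acetonitrile leaves this step's barrier about the same.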